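A: Take `OC[C:6]([O:8][CH2:2][CH:9]=[CH2:7])=[CH2:4]`. C6 carries three things: the hydroxymethyl group, the terminal methylene C4 through a double bond, and the ether oxygen O8. O8 is bonded to the methylene C2, which is joined to C9, and C9 is doubly bonded to the terminal methylene C7.

B: So the chain runs C4, C6, O8, C2, C9, C7, with a double bond at each end. Where does it go?

A: To `OC[C:6](=[O:8])[CH2:4][CH2:7][CH:9]=[CH2:2]`. C4-C7 forms and O8-C2 breaks. C6-O8 rises to a double bond, and so does C2-C9. C4-C6 drops to a single bond, and C9-C7 likewise. The hydroxymethyl group stays on C6 and ends up beside the new carbonyl group.

B: And the shape at the saddle point?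

A: The reacting atoms form a ring of six atoms there, a boat.

B: How high is the barrier, and how does the value depend on the level that evaluates it?

A: The convention comes before any value: the level is B3LYP-D3(BJ)/def2-SVP in the gas phase and the energies are given in electronic energy, unless something else is named; a barrier is counted from the reactant at its lowest located minimum. The saddle point and the minima on both sides were optimised at that level, and every other level is a single point on those geometries. On its own geometries the calculation finds a barrier of 27.6 kcal/mol in electronic energy above the reactant at its lowest located minimum at B3LYP-D3(BJ)/def2-SVP in the gas phase.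

B: What do the other levels give?

A: The dispersion-free variant yields a barrier of 31.3 kcal/mol in electronic energy above the reactant at its lowest located minimum at B3LYP/def2-SVP//B3LYP-D3(BJ)/def2-SVP in the gas phase. With the other basis set one obtains a barrier of 26.3 kcal/mol in electronic energy above the reactant at its lowest located minimum at B3LYP-D3(BJ)/6-31G(d)//B3LYP-D3(BJ)/def2-SVP in the gas phase. Next comes a barrier of 30.9 kcal/mol in electronic energy above the reactant at its lowest located minimum at PBE0-D3(BJ)/def2-SVP//B3LYP-D3(BJ)/def2-SVP in the gas phase. The remaining single point has a barrier of 35.3 kcal/mol in electronic energy above the reactant at its lowest located minimum at M06-2X/6-311+G(d,p)//B3LYP-D3(BJ)/def2-SVP in the gas phase.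

B: What about the reaction energy?

A: The optimisation level has a reaction energy in electronic energy between the separate, relaxed molecules of the two sides at B3LYP-D3(BJ)/def2-SVP in the gas phase that comes to -22.6 kcal/mol. The computed value for the dispersion-free variant is a reaction energy in electronic energy between the separate, relaxed molecules of the two sides at B3LYP/def2-SVP//B3LYP-D3(BJ)/def2-SVP in the gas phase that comes to -21.4 kcal/mol. Then there is a reaction energy in electronic energy between the separate, relaxed molecules of the two sides at B3LYP-D3(BJ)/6-31G(d)//B3LYP-D3(BJ)/def2-SVP in the gas phase that comes to -23.1 kcal/mol. After it stands a reaction energy in electronic energy between the separate, relaxed molecules of the two sides at PBE0-D3(BJ)/def2-SVP//B3LYP-D3(BJ)/def2-SVP in the gas phase that comes to -24.2 kcal/mol. The list closes with a reaction energy in electronic energy between the separate, relaxed molecules of the two sides at M06-2X/6-311+G(d,p)//B3LYP-D3(BJ)/def2-SVP in the gas phase that comes to -21.0 kcal/mol.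

B: Now the shifts of the barrier against the geometry's own level, in the same order.

A: In electronic energy in the gas phase, the change from B3LYP-D3(BJ)/def2-SVP to B3LYP/def2-SVP//B3LYP-D3(BJ)/def2-SVP raises the barrier, counted from the reactant at its lowest located minimum, by 3.7 kcal/mol. In electronic energy in the gas phase, the change from B3LYP-D3(BJ)/def2-SVP to B3LYP-D3(BJ)/6-31G(d)//B3LYP-D3(BJ)/def2-SVP lowers the barrier, counted from the reactant at its lowest located minimum, by 1.4 kcal/mol. In electronic energy in the gas phase, the change from B3LYP-D3(BJ)/def2-SVP to PBE0-D3(BJ)/def2-SVP//B3LYP-D3(BJ)/def2-SVP raises the barrier, counted from the reactant at its lowest located minimum, by 3.3 kcal/mol. In electronic energy in the gas phase, the change from B3LYP-D3(BJ)/def2-SVP to M06-2X/6-311+G(d,p)//B3LYP-D3(BJ)/def2-SVP raises the barrier, counted from the reactant at its lowest located minimum, by 7.7 kcal/mol.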